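Exam question: for the step drawn below, how far does the barrier differ from one level of theory to the next?

In `C/[CH:2]=[CH:5]/[CH:7]=[CH2:4].FC(F)[CH:6]=[O:9]>>C[C@H:2]1[CH:5]=[CH:7][CH2:4][C@@H:6](C(F)F)[O:9]1`, a methyl group sits on C2, at one end of the carbon chain C2, C5, C7, C4, while C4 at the other end is a methylene end, and C5 and C7 between them carry hydrogen alone. On the other molecule the difluoromethyl group sits on C6, next to O9, and C6 also carries one hydrogen. Two bonds form: C4-C6 and C2-O9. C7-C5 rises to a double bond, while C4-C7, C5-C2 and C6-O9 each drop to a single bond. The step drawn here, read from left to right, is a hetero-Diels-Alder reaction of a diene with a heterodienophile.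

The saddle point and the minima on both sides were optimised at B3LYP-D3(BJ)/def2-SVP in the gas phase, and every other level is a single point on those geometries. At the saddle point the reacting atoms form a ring of six atoms, in an endo arrangement with difluoromethyl as the reference group. What does each other level do to the barrier, how high does the barrier then stand, and what becomes of the reaction energy? Unless the sentence names something else, read every energy as electronic energy at B3LYP-D3(BJ)/def2-SVP in the gas phase and every barrier as measured from the separated molecules.

The dispersion term comes first: at B3LYP-D3(BJ)/def2-SVP, in electronic energy, the D3(BJ) dispersion term lowers the barrier, counted from the separated molecules, by 7.3 kcal/mol. Next the basis set changes: from B3LYP-D3(BJ)/def2-SVP to B3LYP-D3(BJ)/def2-TZVP//B3LYP-D3(BJ)/def2-SVP the barrier, counted from the separated molecules, rises by 3.9 kcal/mol; both barriers are in electronic energy in the gas phase. The third shift brings a different functional on that same basis set: from B3LYP-D3(BJ)/def2-SVP to M06-2X/def2-TZVP//B3LYP-D3(BJ)/def2-SVP the barrier, counted from the separated molecules, rises by 5.2 kcal/mol; both barriers are in electronic energy in the gas phase. The fourth brings another functional again: from B3LYP-D3(BJ)/def2-SVP to ωB97M-V/def2-TZVP//B3LYP-D3(BJ)/def2-SVP the barrier, counted from the separated molecules, rises by 5.4 kcal/mol; both barriers are in electronic energy in the gas phase.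

Now the barriers themselves, in the same order of levels. On the geometries optimised at B3LYP-D3(BJ)/def2-SVP, the saddle point's and those of the minima on both sides, the barrier in electronic energy above the separated molecules in the gas phase comes to 10.5 kcal/mol at B3LYP-D3(BJ)/def2-SVP, 17.8 kcal/mol at B3LYP/def2-SVP, 14.4 kcal/mol at B3LYP-D3(BJ)/def2-TZVP, 15.7 kcal/mol at M06-2X/def2-TZVP and 15.9 kcal/mol at ωB97M-V/def2-TZVP.

The reaction energy of the step stands at each level too, and the same order serves. For the geometry's own level the calculation gives a reaction energy of -34.5 kcal/mol at B3LYP-D3(BJ)/def2-SVP in the gas phase, in electronic energy, between the separate, relaxed molecules of the two sides. With the dispersion term left out, the step shows a reaction energy of -28.4 kcal/mol at B3LYP/def2-SVP//B3LYP-D3(BJ)/def2-SVP in the gas phase, in electronic energy, between the separate, relaxed molecules of the two sides. The change of basis set brings a reaction energy of -26.8 kcal/mol at B3LYP-D3(BJ)/def2-TZVP//B3LYP-D3(BJ)/def2-SVP in the gas phase, in electronic energy, between the separate, relaxed molecules of the two sides. The two remaining levels give a reaction energy of -35.8 kcal/mol at M06-2X/def2-TZVP//B3LYP-D3(BJ)/def2-SVP in the gas phase, in electronic energy, between the separate, relaxed molecules of the two sides and a reaction energy of -35.2 kcal/mol at ωB97M-V/def2-TZVP//B3LYP-D3(BJ)/def2-SVP in the gas phase, in electronic energy, between the separate, relaxed molecules of the two sides.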